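A: The forecaster had the drawn structures, the list of bonds that change, the level and the medium. It had no energy, no length and no bond order from the calculation.

B: What do the structures show?

A: The reactant `CC1(C)[CH2:7]O[CH:9]=[N:4]1` is a ring of five atoms. C7 carries H7 and sits between the ring oxygen and the carbon that bears the two methyl groups. N4 sits on the other side of that carbon and is drawn with a double bond to C9. In the step C7-H7 breaks. N4-H7 forms. The product `CC1(C)[CH-:7][O+]=[CH:9][NH:4]1` is drawn with a negative formal charge on C7 and a positive one on the oxygen.

B: And the reacting atoms close a ring of four at the transition state. What did the forecaster make of that?

A: The forecaster reasoned that a hydrogen passing between two atoms joined through one carbon would need a sharply bent four-centre arrangement. It expected such a shift to cost a great deal. The forecaster argued that the two methyl groups could hold C7 and N4 near each other, but it thought that this would not ease the four-centre arrangement.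

B: And the product side?

A: The forecaster judged that the charge-separated product should lie high above the reactant. It reasoned that the saddle point should therefore look like the product. It expected the hydrogen to stand closer to nitrogen than to carbon there.

B: Then the geometry. Where is H7 at the saddle point?

A: The calculation gives lengths of 1.28 Å for N4-H7 and 1.66 Å for C7-H7 at the transition state. For reference, the path starts with C7-H7 at 1.10 Å at the reactant end of the path, and it finishes with N4-H7 at 1.02 Å at the product end of the path.

B: How far have the bonds changed there?

A: A word on terms: by bond order is meant the Wiberg bond order in the IAO basis, by charge the IAO charge, at B3LYP-D3(BJ)/def2-SVP. The calculation finds that N4-H7 has covered 58% of the way to its product bond order at the transition state, and that C7-H7 has covered 60% of the way to its product bond order. As for the course of the path, along the path C7-H7 and N4-H7 change together.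

B: Does C7 take up charge?

A: The calculation gives C7 with a charge of -0.06 e at the reactant end of the path, and then C7 with a charge of -0.17 e at the transition state.

B: Now the energies. Under which convention?

A: Here energies are given in electronic energy at ωB97M-V/def2-TZVP//B3LYP-D3(BJ)/def2-SVP in the gas phase, unless something else is named, and a barrier is counted from the minimum at the reactant end of the path. The calculation gives an 83.1 kcal/mol barrier in electronic energy above the minimum at the reactant end of the path at ωB97M-V/def2-TZVP//B3LYP-D3(BJ)/def2-SVP in the gas phase. For the whole step it gives a reaction energy of 63.5 kcal/mol in electronic energy between the minima at the two ends of the path at ωB97M-V/def2-TZVP//B3LYP-D3(BJ)/def2-SVP in the gas phase.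

B: Go through the guesses one by one. The new bond to nitrogen?

A: On that length, the blind forecast of 1.30 Å for N4-H7 at the transition state came out 0.02 Å too long, which counts as a hit.

B: The bond to carbon?

A: There the forecast of 1.45 Å for C7-H7 came out 0.21 Å too short.

B: The place of the saddle point on the path?

A: On that point, the blind forecast that the transition state would be late does not hold: the transition state is central.

B: And the height?

A: On the energy, the blind forecast of 65.0 kcal/mol for the barrier in electronic energy above the minimum at the reactant end of the path at ωB97M-V/def2-TZVP//B3LYP-D3(BJ)/def2-SVP in the gas phase came out 18.1 kcal/mol too low.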